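Both partners can be read straight off the drawing. The phenyl member is `c1ccc([N+:7](=[CH2:6])[O-:2])cc1.O=C1OC[CH:8]=[CH:3]1>>O=C1OC[C@@H:8]2[CH2:6][N:7](c3ccccc3)[O:2][C@H:3]12`. In it the dipole `C=[N+]([O-])c1ccccc1` meets the lactone `O=C1C=CCO1`. The allyl member brings `C=CC[N+](=C)[O-]` to the same lactone and ends as `C=CCN1C[C@H]2COC(=O)[C@H]2O1`.

Only the group on N7 differs: a phenyl ring, joined through a ring carbon, or an allyl chain, joined through a methylene carbon. N7 is the middle atom of the dipole, with C6 and O2 on either side of it. C8 and C3 are the two alkene carbons of the lactone, and C3 stands next to the carbonyl carbon. Two bonds form, C6-C8 and O2-C3, and a ring of five atoms closes. N7 forms neither new bond; the varied group stands on the atom between the two ends that do.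

Which member should have the lower barrier? The forecaster reasoned that the phenyl ring would conjugate with the dipole in the reactant and settle that ground state. It expected the ring to give up part of that conjugation at the transition state, when N7 turned pyramidal. An allyl chain would offer no such conjugation and would leave N7 free to pyramidalize. The forecaster concluded that the allyl member would have the lower barrier, and it guessed a figure for the gap.

Unless something else is named, barriers are counted from the separated molecules and given in electronic energy, in the gas phase, at ωB97M-V/def2-TZVP//B3LYP-D3(BJ)/def2-SVP. The blind forecast that the allyl member would have the lower barrier does not hold: the barrier in electronic energy above the separated molecules at ωB97M-V/def2-TZVP//B3LYP-D3(BJ)/def2-SVP in the gas phase for the allyl member, 12.1 kcal/mol, is higher than that for the phenyl member, 8.7 kcal/mol. As for the size of the gap, the blind forecast of 2.5 kcal/mol for the gap by which the allyl member would lie below the other, both barriers taken in electronic energy above the separated molecules at ωB97M-V/def2-TZVP//B3LYP-D3(BJ)/def2-SVP in the gas phase, came out 5.9 kcal/mol too large. In the calculation, the barrier in electronic energy above the separated molecules at ωB97M-V/def2-TZVP//B3LYP-D3(BJ)/def2-SVP in the gas phase of the allyl member lies 3.4 kcal/mol above that of the phenyl member.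

How does each transition state look? The bond orders are of Wiberg's kind, in the IAO basis and the charges are IAO charges, at B3LYP-D3(BJ)/def2-SVP. The transition state is early in both members. N7 carries the varied group and is bonded directly to C6. The bond to ask about now is the new carbon-carbon bond, C6-C8. C6-C8 at the transition state of the allyl member, 2.03 Å, is shorter than that bond at the transition state of the phenyl member, 2.08 Å.

What of the oxygen end? The phenyl member has 2.08 Å for C6-C8 and 2.22 Å for O2-C3 at the transition state of the phenyl member. The allyl member has 2.03 Å for C6-C8 and 2.20 Å for O2-C3 at the transition state of the allyl member. The two members are about the same in the O2-C3 distance, the charge on C6, the charge on O2, the charge on C8 and the charge on C3, all at the transition state.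

Where does the step end? The reaction energy in electronic energy between the separate, relaxed molecules of the two sides at ωB97M-V/def2-TZVP//B3LYP-D3(BJ)/def2-SVP in the gas phase for the allyl member, -30.9 kcal/mol, is higher than that for the phenyl member, -33.6 kcal/mol.

How do the two barriers stand at the level used for the geometries? The barrier in electronic energy above the separated molecules at B3LYP-D3(BJ)/def2-SVP in the gas phase for the phenyl member, 1.4 kcal/mol, is lower than that for the allyl member, 4.9 kcal/mol.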